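Student: How high is the barrier when `[H]/N=[C:5](/[CH3:1])[O:9][CH:4]=[O:8]` splits into `C=C=N` and `O=CO`, and what does the transition state look like?

Tutor: Let us begin with what somebody thought who saw only the drawn structures. The forecaster pictured a cyclic elimination that would need no charged intermediate. In it a methyl hydrogen would cross to the carbonyl oxygen of the formate group while the leaving oxygen departs. The six atoms C1, H1, O8, C4, O9 and C5 can be traced as a ring in the labelled reaction, `[H]/N=[C:5](\[O:9][CH:4]=[O:8])[CH3:1]>>N=[C:5]=[CH2:1].[OH:8][CH:4]=[O:9]`. Reading the two sides against each other, O8-H1 forms, C1-H1 breaks and C5-O9 breaks.

On the barrier, the forecaster reasoned that the hydrogen would have to leave a methyl carbon that it mistakenly took to be unactivated, though that carbon is alpha to the C=N bond. It expected the cost of this to be repaid only in part at the transition state by the new bond to oxygen and by the developing pi bond in the backbone. The forecaster judged the carbonyl oxygen to be a reasonable acceptor but not a strong base. It thought that the nitrogen lone pair could help the leaving oxygen on its way, though it expected no dramatic relief from that. The cumulated product should, in the forecaster's view, add a cost of its own.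

On the geometry, the forecaster assumed that hydrogen transfers of this cyclic kind would run fairly synchronously. The hydrogen was expected to sit between carbon and oxygen, with its old bond stretched and its new bond still longer than a finished hydroxyl bond. The forecaster concluded that the transition state would be central.

Now to the calculation, geometry before energy. The saddle point it finds has a single imaginary frequency of 784i cm-1, and the reacting atoms form a ring of six. For the starting lengths the calculation gives C1-H1 at 1.10 Å at the reactant end of the path and C5-O9 at 1.41 Å. At the top of the path it gives O8-H1 at 1.41 Å and C1-H1 at 1.25 Å and C5-O9 at 2.28 Å at the transition state. The finished acid shows O8-H1 at 0.99 Å at the product end of the path.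

How far has each bond travelled? One convention is needed here: bond orders are Wiberg bond orders in the IAO basis and charges are IAO charges, at B3LYP-D3(BJ)/def2-SVP. By that count, C5-O9 stands at 83% of its change in bond order at the transition state, while C1-H1 stands at 41% of its change in bond order and O8-H1 stands at 37% of its change in bond order. The step as a whole is thus less synchronous than the forecaster expected. The calculation adds that along the path C5-O9 changes before C1-H1, and that along the path C1-H1 and O8-H1 change together. Over the three bonds, the three forming and breaking bonds have made 54% of their change in bond order on average at the transition state. The motion at the saddle point itself is another matter: O8-H1 makes up 57% of the stretching of the three forming and breaking bonds in the imaginary mode, and C5-O9 makes up 5% of the stretching of the three forming and breaking bonds in the imaginary mode. The charges tell of the departing oxygen, for which the calculation gives O9 with a charge of -0.34 e at the reactant end of the path and then O9 with a charge of -0.57 e at the transition state.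

Then the energy, which again needs its convention: the level is ωB97M-V/def2-TZVP//B3LYP-D3(BJ)/def2-SVP in the gas phase and the energies are given in electronic energy, unless something else is named; a barrier is counted from the minimum at the reactant end of the path. The calculation gives a barrier of 44.3 kcal/mol in electronic energy above the minimum at the reactant end of the path at ωB97M-V/def2-TZVP//B3LYP-D3(BJ)/def2-SVP in the gas phase. For the step as a whole it gives a reaction energy of 19.3 kcal/mol in electronic energy between the minima at the two ends of the path at ωB97M-V/def2-TZVP//B3LYP-D3(BJ)/def2-SVP in the gas phase.

That leaves the guesses, one at a time. On the height of the climb: the blind forecast of 45.0 kcal/mol for the barrier in electronic energy above the minimum at the reactant end of the path at ωB97M-V/def2-TZVP//B3LYP-D3(BJ)/def2-SVP in the gas phase came out 0.7 kcal/mol too high, which counts as a hit. On the bond that the hydrogen leaves: the blind forecast of 1.38 Å for C1-H1 at the transition state came out 0.13 Å too long, which counts as a hit. On the bond that it makes: the forecast of 1.22 Å for O8-H1 came out 0.19 Å too short. On the place of the saddle point along the path: the blind forecast that the transition state would be central holds: the transition state is central.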